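Read off the drawing first, `C[C@@H:8]1[CH:1]=[C:2](c2ccc(F)cc2)[CH2:7][N:9]=[N:3]1>>C/[CH:8]=[CH:1]/[C:2](c1ccc(F)cc1)=[CH2:7].[N:9]#[N:3]`: C8 carries a methyl group and a hydrogen and is drawn as a stereocentre, C1 carries one hydrogen, C2 carries the para-fluorophenyl group, and C7 is a methylene.

The step drawn here, read from left to right, is a retro-Diels-Alder loss of dinitrogen from a 3,6-dihydropyridazine to a diene.

The left side is one molecule, a six-membered ring with one carbon-carbon double bond and one nitrogen-nitrogen double bond. In that ring N3 is bonded to C8, N9 is bonded to C7, and the carbon-carbon double bond lies between C1 and C2. The right side is two molecules: the open-chain diene `[CH2:7]=[C:2](/[CH:1]=[CH:8]/C)c1ccc(F)cc1` and dinitrogen `[N:9]#[N:3]`. C8-N3 breaks and C7-N9 breaks, which parts the two nitrogens from the carbon chain. C8-C1 rises to a double bond, and C2-C7 rises to a double bond. C1-C2 drops to a single bond. N9-N3 rises to a triple bond. In the diene, C7 is a terminal methylene and C2 keeps the aryl group between the two double bonds. C8 is now a trigonal carbon with its methyl group, and the stereocentre is gone. The C8-C1 double bond is drawn trans, with the methyl group and C2 on opposite sides.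

Both levels are run on one set of geometries, from B3LYP-D3(BJ)/def2-SVP; all energies are electronic energies in the gas phase; by reaction energy is meant the difference between the separate, relaxed molecules of the two sides.

This step's reaction energy reads -30.4 kcal/mol at B3LYP-D3(BJ)/def2-SVP and -35.4 kcal/mol at ωB97M-V/def2-TZVP; that is a shift of -5.0 kcal/mol.

Over 345 counted steps of this class, the median shift is -5.0 kcal/mol, with eight of ten between -6.5 kcal/mol and -3.4 kcal/mol; this step is among those counted and lies inside that span.

On a further step of the class, take 5.0 kcal/mol off its reaction energy at B3LYP-D3(BJ)/def2-SVP to estimate the one at ωB97M-V/def2-TZVP, allowing 1.6 kcal/mol (how far the span above reaches from its median); the margin tells how well the one level can stand in for the other in this class, not how accurate either is.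

Worked on this step, -30.4 kcal/mol less 5.0 kcal/mol makes -35.4 kcal/mol: the value at ωB97M-V/def2-TZVP, to the tenth.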